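Student: If I quote a barrier for this rearrangement, how far does the number depend on the level named beside it?

Tutor: Start with the structures. The reactant `[H]/N=[C:1](\C)[C:9](=[O:3])/[CH:8]=[C:5](\C)N` has a carbonyl carbon, C9, in the middle. On one side C9 is bonded to C1, the carbon of an imine group that also carries a methyl group. On the other side it is bonded to C8, a carbon with one hydrogen, and C8 is joined by a double bond to C5, which bears a methyl group and an amino group. O3 is the carbonyl oxygen on C9.

Now read the product `[H]/N=[C:1](\C)[C:5](C)(N)[CH:8]=[C:9]=[O:3]`. The imine carbon has left the carbonyl carbon and sits on C5 instead. In labels, C9-C1 breaks and C1-C5 forms. C5-C8 drops to a single bond, and C9-C8 rises to a double bond, so C9 ends as the central carbon of a ketene unit, doubly bonded to C8 and to O3. At the saddle point C1, C9, C8 and C5 make up a four-membered ring of reacting atoms, and O3 stands outside that ring.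

The saddle point and the minima on both sides of it were optimised at B3LYP-D3(BJ)/def2-SVP, and every other level is a single point on those geometries. What is open, then? How high is the barrier at the geometry's own level? What does each of the other levels give for it, and for the reaction energy? A convention comes before any energy: energies are given in electronic energy at B3LYP-D3(BJ)/def2-SVP in the gas phase, unless something else is named, and a barrier is counted from the minimum at the reactant end of the path.

For the climb to the saddle point, with the saddle point and the minima on both sides kept as optimised at B3LYP-D3(BJ)/def2-SVP, the barrier in electronic energy above the minimum at the reactant end of the path in the gas phase comes to 61.8 kcal/mol at B3LYP-D3(BJ)/def2-SVP, 63.6 kcal/mol at B3LYP/def2-SVP, 63.6 kcal/mol at M06-2X/def2-TZVP and 62.8 kcal/mol at ωB97M-V/def2-TZVP.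

The reaction energies belong in a paragraph of their own. At the geometry's own level the calculation gives a reaction energy in electronic energy between the minima at the two ends of the path at B3LYP-D3(BJ)/def2-SVP in the gas phase that comes to 14.7 kcal/mol. The next level has a reaction energy in electronic energy between the minima at the two ends of the path at B3LYP/def2-SVP//B3LYP-D3(BJ)/def2-SVP in the gas phase that comes to 16.3 kcal/mol. Then comes a reaction energy in electronic energy between the minima at the two ends of the path at M06-2X/def2-TZVP//B3LYP-D3(BJ)/def2-SVP in the gas phase that comes to 9.8 kcal/mol. The remaining level yields a reaction energy in electronic energy between the minima at the two ends of the path at ωB97M-V/def2-TZVP//B3LYP-D3(BJ)/def2-SVP in the gas phase that comes to 9.4 kcal/mol.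

Now the shifts against the geometry's own level, in the same order. In electronic energy in the gas phase, the change from B3LYP-D3(BJ)/def2-SVP to B3LYP/def2-SVP//B3LYP-D3(BJ)/def2-SVP raises the barrier, counted from the minimum at the reactant end of the path, by 1.8 kcal/mol. In electronic energy in the gas phase, the change from B3LYP-D3(BJ)/def2-SVP to M06-2X/def2-TZVP//B3LYP-D3(BJ)/def2-SVP raises the barrier, counted from the minimum at the reactant end of the path, by 1.8 kcal/mol.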